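What does this step do to its atoms, and how should I read the numbers that come with it?

Take the groups in the drawing to begin with: `C[N+:1]([CH-:7][C:9](C1CC1)=[CH2:5])=[CH2:8]>>C[N:1]1[CH:7]=[C:9](C2CC2)[CH2:5][CH2:8]1`.

As drawn, from left to right, this step is a 1,5-electrocyclisation of a C-vinyl azomethine ylide.

Two methylene ends are the reacting carbons, C8 and C5. C8 is double-bonded to N1, which bears a methyl group and the formal plus charge. C5 is double-bonded to C9, which bears the cyclopropyl group. The formal minus charge stands on C7, and the open-chain reactant is neutral overall. The product is a five-membered ring holding the nitrogen, with no formal charge on any atom. The one new bond is C8-C5, joining the two methylene ends. N1-C8 drops to a single bond. C9-C5 drops to a single bond. C7-C9 rises to a double bond.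

A reaction energy here is the product side's energy less the reactant side's, taken between the reactant and the product, each at its lowest located minimum; geometries, harmonic frequencies and energies are all computed at B3LYP-D3(BJ)/def2-SVP in the gas phase; the class is one in which one molecule becomes another; free energies are for ideal gases at 298.15 K, each species at 1 atm. A correction of +3.2 kcal/mol leads from this step's reaction energy of -40.0 kcal/mol in electronic energy to -36.8 kcal/mol in free energy. Zero-point energy and thermal enthalpy give +1.1 kcal/mol of the correction, the entropy term +2.1 kcal/mol. Over 14,077 computed steps of every class in which one molecule becomes another (up to 26 non-hydrogen atoms), the median of the corrections is 0.0 kcal/mol and four in five fall between -1.7 kcal/mol and +2.8 kcal/mol; for any such step of a class not counted here the electronic reaction energy stands as the estimate; margin 2.8 kcal/mol. In this one class 124 steps are counted: median correction +2.7 kcal/mol, four fifths of them between +2.1 kcal/mol and +3.2 kcal/mol; this step's own correction lies at the upper end of that range. The class's rule gives a further step's reaction energy in free energy as its electronic reaction energy plus 2.7 kcal/mol, give or take 0.6 kcal/mol, that range's farthest reach from its median; what the margin covers is the correction's spread, not the error of a reaction energy. On this step the coarser rule adds nothing: -40.0 kcal/mol against -36.8 kcal/mol computed, 3.2 kcal/mol apart, outside the coarser rule's margin of 2.8 kcal/mol. The class's rule on this step: -40.0 kcal/mol plus 2.7 kcal/mol gives -37.3 kcal/mol, 0.5 kcal/mol from the computed -36.8 kcal/mol, inside the class's margin of 0.6 kcal/mol; the nearer estimate is the class's.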